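The drawing `C=[C:2](C)[C:1](C)(O)[CH2:5][OH:9]>>C=[C:2](C)[CH2:5][C:1](C)(O)[OH:9]` puts a methyl group, a hydroxyl group and the alkenyl carbon C2 on C1, and next door stands C5, a methylene carrying the hydroxyl oxygen O9. C2 bears its own methyl group and the methylene end of the alkene. As a synthetic chemist I read this as a swap across C1 and C5: C1-C2 and C5-O9 break, and C5-C2 and C1-O9 form. In the product, C1 carries two hydroxyl groups and the methyl group, and C5 links C1 to C2. The alkene and the methyl groups stay as drawn, and the reacting atoms form a ring of four atoms at the transition state.

The forecaster reasoned that a four-centre exchange would be a thermally forbidding rearrangement. It thought the alkenyl pi system and the hydroxyl on C1 would temper the barrier somewhat. The alkenyl group was thought to be a soft migrator that could lean its pi bond toward C5. The forecaster expected oxygen to move only with difficulty, once C1 had developed electron deficiency. It expected C5-C2 to form ahead of the C5-O9 break, with the oxygen shift completing past the transition state. The path would then run in two stages, alkenyl bridging and then oxygen transfer. The transition state should then be central, since one group would have moved partway while the other would have barely begun.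

Now for the calculation. Unless something else is named, an energy here is an electronic energy at B3LYP-D3(BJ)/def2-SVP in the gas phase, and a barrier is counted from the minimum at the reactant end of the path. The bond orders are of Wiberg's kind, in the IAO basis. The bonds to watch are C1-C2 and C5-O9. At 25% of the stretch of the path in which the bonds change the electronic energy at B3LYP-D3(BJ)/def2-SVP in the gas phase is 76.1 kcal/mol above the minimum at the reactant end of the path, with C5-C2 at 2.22 Å (bond order 0.11), C1-O9 at 2.34 Å (0.04), C1-C2 at 2.06 Å (0.61), C5-O9 at 1.77 Å (0.72).

Where does the transition state lie? The transition state comes at 44% of the stretch of the path in which the bonds change. How far have the bonds come there? The blind forecast that the transition state would be central holds: judged by how far the bond changes have come at the transition state, 49% on average (under 40% early, over 60% late), the transition state is central; the per cent of the stretch says where it lies on the way, which is another measure.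

How high is the barrier? The calculation gives a 99.8 kcal/mol barrier in electronic energy above the minimum at the reactant end of the path at ωB97M-V/def2-TZVP//B3LYP-D3(BJ)/def2-SVP in the gas phase. Beside it stands a 98.6 kcal/mol barrier in electronic energy above the minimum at the reactant end of the path at B3LYP-D3(BJ)/def2-SVP in the gas phase. The blind forecast of 58.0 kcal/mol for the barrier in electronic energy above the minimum at the reactant end of the path at B3LYP-D3(BJ)/def2-SVP in the gas phase was 40.6 kcal/mol too low.

Do the four bonds change together or one after the other? Along the path C1-O9 lags behind C1-C2, and along the path C1-O9 lags behind C5-O9. On the sequence of C5-C2 and C5-O9, the blind forecast that C5-C2 would change before C5-O9 along the path has the numbers leaning against it: they put C5-O9 ahead, though not by enough on every measure for a firm call. The forecast that the path would run in two stages does not hold: the path has a single stage.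

Now take the new bonds C5-C2 and C1-O9. At 51% of the stretch of the path in which the bonds change the electronic energy at B3LYP-D3(BJ)/def2-SVP in the gas phase is 95.1 kcal/mol above the minimum at the reactant end of the path, with C5-C2 at 1.95 Å (bond order 0.57), C1-O9 at 2.19 Å (0.31), C1-C2 at 2.25 Å (0.15), C5-O9 at 2.05 Å (0.20). The point at 51% of that stretch is not the path's end: its energy stands 105.5 kcal/mol above the minimum at the product end of the path. The step comes out at a -10.4 kcal/mol reaction energy in electronic energy between the minima at the two ends of the path at B3LYP-D3(BJ)/def2-SVP in the gas phase.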